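The reaction is `C=[C:9]([OH:1])/[C:5](O)=[C:4](\C)N>>C=[C:9]=[C:5](O)[C:4](C)(N)[OH:1]`. The reactant is an open-chain diene in which C9 carries a hydroxyl group through O1 and a double bond to a methylene end, C5 carries a second hydroxyl group, and C4 carries a methyl group and an amino group. In this step a carbon-oxygen bond forms, a carbon-oxygen bond breaks, a carbon-carbon single bond becomes a double bond and a carbon-carbon double bond becomes a single bond; the steps of its class, steps that start from one molecule, taken from two public data sets and computed anew, all share this pattern of bonds between the same elements. In the steps of one class the same bonds change and the same ones share an atom; the members have at most 10 non-hydrogen atoms. The two carbon-carbon double bonds of the reactant are joined by the single bond C5-C9, and C5 stands between the two carbons that exchange O1. C9 and C4 are both bonded to C5, and they are not bonded to each other. The reacting atoms are O1, C9, C5 and C4. The C9-O1 bond breaks and the new C4-O1 bond forms, which carries the hydroxyl group of O1 across C5 from C9 to C4. The C5-C4 bond drops to a single bond and the C5-C9 bond rises to a double bond. At the saddle point these reacting atoms form a ring of four atoms. The product is an allene: the methylene end, C9 and C5 now form a chain of two adjacent double bonds, with C5 bearing its hydroxyl group. C4 is now a saturated carbon that bears a hydroxyl group, an amino group, a methyl group and C5. Barriers from the minimum at the reactant end of the path, in electronic energy, in the gas phase, on geometries optimised at B3LYP-D3(BJ)/def2-SVP. 72.5 kcal/mol at B3LYP/def2-SVP, 72.3 kcal/mol at B3LYP-D3(BJ)/def2-SVP: this step's barrier moves by -0.2 kcal/mol between the two. The class's own record, 302 steps computed alike: a median move of -0.4 kcal/mol, eight of ten from -1.1 kcal/mol to +0.2 kcal/mol: this step lies inside that span. The class's median move is small, -0.4 kcal/mol, so it is the allowance that counts; for a next step of this class computed alike, add the class's median to its barrier at B3LYP/def2-SVP and allow 0.7 kcal/mol either way for the barrier at B3LYP-D3(BJ)/def2-SVP: it held in eight of ten or more of these steps. With nothing added this step's barriers at B3LYP/def2-SVP and at B3LYP-D3(BJ)/def2-SVP lie 0.2 kcal/mol apart; adding the median gives 72.1 kcal/mol and leaves 0.2 kcal/mol: within the allowance. This step is one of the 302 steps counted.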